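What the forecaster saw: the structures, the bonds that change, the level, the medium and what was asked. What it could not see: any number from the calculation. So start where it started, with the drawing.

The reaction as drawn: `CC[N:2]=[N+:3]=[N-:6].C[C:1]#[C:8]c1ccoc1>>CC[n:2]1[n:3][n:6][c:8](-c2ccoc2)[c:1]1C`.

The step drawn here, read from left to right, is a 1,3-dipolar cycloaddition of an azide to an alkyne.

Partner A is `CC[N:2]=[N+:3]=[N-:6]`, which bears N2, N3 and N6, and partner B is `C[C:1]#[C:8]c1ccoc1`, which bears C1 and C8.

Reading the labels: N2 carries the ethyl group, N3 is the middle nitrogen and N6 is the free end of the azide. C1 carries the methyl group and C8 carries the furan ring. Two bonds form, N2-C1 and N6-C8. The product is a five-membered ring made of N2, N3, N6, C8 and C1, with the ethyl, methyl and furyl groups on its rim.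

The forecaster started with the barrier. It reasoned that this alkyne is only weakly polarised and that the azide is a plain alkyl azide. It expected conjugation with the furyl ring at C8 to soften the barrier somewhat. Then it turned to the two forming bonds. The forecaster mistook N6 for the more nucleophilic end of the azide, which is in fact the ethyl-bearing N2, and so reasoned that N6 should lead the bond formation. It expected the furyl ring to stabilise partial charge at C8. It expected N6-C8 to be the shorter forming bond and N2-C1 to lag as the longer one. On the look of the transition state, the forecaster judged that the bonds would still be long and the triple bond only partly converted. It concluded that the barrier and the exothermic reaction should still make the transition state central.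

Now the calculation, geometry first, one bond at a time. The optimised saddle point has N2-C1 measuring 2.20 Å at the transition state.

The forecast of 2.35 Å for N2-C1 came out 0.15 Å too long, which counts as a hit.

The other forming bond stands with N6-C8 measuring 2.21 Å.

The forecast of 2.15 Å for N6-C8 came out 0.06 Å too short, which counts as a hit.

For scale, the finished ring has N2-C1 measuring 1.36 Å at the product end of the path and N6-C8 measuring 1.37 Å.

Bond orders come in here, with a note for later use: the bond orders are of Wiberg's kind, in the IAO basis and the charges are IAO charges, at B3LYP-D3(BJ)/def2-SVP.

How far have the bonds come? The two new bonds carry an N2-C1 bond order of 0.26 at the transition state and an N6-C8 bond order of 0.28. The azide chain and the alkyne carbons show an N2-N3 bond order of 1.46, an N3-N6 bond order of 2.12 and a C1-C8 bond order of 2.41. N2-C1 has made 21% of its change in bond order, and N6-C8 has made 22% of its change in bond order.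

The blind forecast that the transition state would be central does not hold: the transition state is early.

At the transition state, N6-C8 and N2-C1 are about equally far along, and the path has a single stage.

Next, the frontier orbitals of the two partners. The calculation places the HOMO of partner A at -7.0 eV at B3LYP-D3(BJ)/def2-SVP and the HOMO of partner B at -6.1 eV at B3LYP-D3(BJ)/def2-SVP. The empty levels sit with the LUMO of partner A at -0.7 eV at B3LYP-D3(BJ)/def2-SVP and the LUMO of partner B at -0.3 eV at B3LYP-D3(BJ)/def2-SVP. The gap from the HOMO of partner A to the LUMO of partner B at B3LYP-D3(BJ)/def2-SVP, 6.7 eV, is larger than the gap from the HOMO of partner B to the LUMO of partner A at B3LYP-D3(BJ)/def2-SVP, 5.3 eV.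

Energies from here on, under this convention: the level is ωB97M-V/def2-TZVP//B3LYP-D3(BJ)/def2-SVP in the gas phase, the energies are given in electronic energy and a barrier is counted from the complex of the two partners, unless something else is named.

The whole step comes with a -69.5 kcal/mol reaction energy at ωB97M-V/def2-TZVP//B3LYP-D3(BJ)/def2-SVP in the gas phase, in electronic energy, between the minima at the two ends of the path.

Then the cost of reaching the saddle point, split by partner. The electronic distortion energy of partner A at B3LYP-D3(BJ)/def2-SVP in the gas phase, 18.1 kcal/mol, is larger than that of partner B, 11.5 kcal/mol. The 18.1 kcal/mol of electronic energy to distort partner A, the 11.5 kcal/mol of electronic energy to distort partner B and the electronic interaction energy of -13.8 kcal/mol between them add up to the barrier of 15.8 kcal/mol in electronic energy above the separated molecules at B3LYP-D3(BJ)/def2-SVP in the gas phase.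

The climb from the complex comes to a 22.6 kcal/mol barrier at B3LYP-D3(BJ)/def2-SVP in the gas phase, in electronic energy, above the complex of the two partners.

The depth of the complex is no sharp number here: in a double-zeta basis close partners borrow each other's basis functions, and that lowers both the complex and the transition state by a few kcal/mol against the separated molecules.

Three continuum media are worth writing down, each taken on its own. At B3LYP-D3(BJ)/def2-SVP, in electronic energy, the SMD (solvation model based on density) continuum model of toluene in place of the gas phase moves the barrier, counted from the separated molecules, by 0.4 kcal/mol: the two values count as about the same. At B3LYP-D3(BJ)/def2-SVP, in electronic energy, the SMD (solvation model based on density) continuum model of acetonitrile in place of the gas phase moves the barrier, counted from the separated molecules, by 1.0 kcal/mol: the two values count as about the same. At B3LYP-D3(BJ)/def2-SVP, in electronic energy, a conductor-like polarizable continuum model of acetonitrile in place of the gas phase raises the barrier, counted from the separated molecules, by 1.7 kcal/mol.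

The calculation gives a 26.2 kcal/mol barrier at ωB97M-V/def2-TZVP//B3LYP-D3(BJ)/def2-SVP in the gas phase, in electronic energy, above the complex of the two partners.

The blind forecast of 23.0 kcal/mol for the barrier in electronic energy above the complex of the two partners at ωB97M-V/def2-TZVP//B3LYP-D3(BJ)/def2-SVP in the gas phase came out 3.2 kcal/mol too low.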